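`COC(=O)[C@@]1(CO)C[C@H:8]2[N:1]=[N:3][C@@H:7]1[CH:4]=[N:6]2`

As drawn, the reactant is a bicycle in which C7 and C8 are linked by three two-atom bridges. N1 and N3, joined by a double bond, form the first, with N3 on C7 and N1 on C8. C4 and N6, also joined by a double bond, form the second, with C4 on C7 and N6 on C8. The third is a methylene group on C8 and a quaternary carbon on C7, and that quaternary carbon bears a methyl ester group and a hydroxymethyl group. Labelled by atom, the step runs `COC(=O)[C@@]1(CO)C[C@H:8]2[N:1]=[N:3][C@@H:7]1[CH:4]=[N:6]2>>COC(=O)[C@@]1(CO)C[CH:8]=[N:6][CH:4]=[CH:7]1.[N:3]#[N:1]`. The step drawn here, read from left to right, is a retro-Diels-Alder loss of dinitrogen from the bridged adduct of an azine and an alkene or allene. C7-N3 and N1-C8 break. N3-N1 rises to a triple bond, C8-N6 and C7-C4 each rise to a double bond, and N6-C4 drops to a single bond.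

From these structures the forecaster reasoned that the two breaking bonds would be weak for carbon-nitrogen single bonds, since each carbon was bonded to a nitrogen already doubly bonded. It pictured the bond-breaking spread over six atoms, with no charge or radical building up. The forecaster thought that the quaternary carbon would stay a spectator and would deny the product ring an extra driving force, which should push the barrier up a little. The forecaster expected dinitrogen formation and the opening of the bicycle to carry the reaction downhill.

For the energies that follow, unless the sentence names something else, read every energy as electronic energy at ωB97M-V/def2-TZVP on geometries from B3LYP-D3(BJ)/def2-SVP in the gas phase and every barrier as measured from the reactant at its lowest located minimum. The climb to the saddle point comes out as a barrier of 11.9 kcal/mol at ωB97M-V/def2-TZVP//B3LYP-D3(BJ)/def2-SVP in the gas phase, in electronic energy, above the reactant at its lowest located minimum. The blind forecast of 30.0 kcal/mol for the barrier in electronic energy above the reactant at its lowest located minimum at ωB97M-V/def2-TZVP//B3LYP-D3(BJ)/def2-SVP in the gas phase was 18.1 kcal/mol too high.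

This is one figure among several for the same saddle point. On the geometries optimised at B3LYP-D3(BJ)/def2-SVP, the saddle point's and those of the minima on both sides, the barrier in electronic energy above the reactant at its lowest located minimum in the gas phase comes to 8.5 kcal/mol at B3LYP-D3(BJ)/def2-SVP, 8.3 kcal/mol at B3LYP-D3(BJ)/6-31G(d), 11.4 kcal/mol at M06-2X/6-31G(d), 10.5 kcal/mol at M06-2X/def2-TZVP and 11.9 kcal/mol at ωB97M-V/def2-TZVP. Taking the functional of the geometry with the other basis set, set against B3LYP-D3(BJ)/def2-SVP, B3LYP-D3(BJ)/6-31G(d)//B3LYP-D3(BJ)/def2-SVP moves the barrier, counted from the reactant at its lowest located minimum, by 0.2 kcal/mol: the two values count as about the same; both barriers are in electronic energy in the gas phase. Moving to the second functional with that same basis set, set against B3LYP-D3(BJ)/def2-SVP, M06-2X/6-31G(d)//B3LYP-D3(BJ)/def2-SVP raises the barrier, counted from the reactant at its lowest located minimum, by 2.9 kcal/mol; both barriers are in electronic energy in the gas phase. The remaining shift belongs to that functional on its second basis set: set against B3LYP-D3(BJ)/def2-SVP, M06-2X/def2-TZVP//B3LYP-D3(BJ)/def2-SVP raises the barrier, counted from the reactant at its lowest located minimum, by 2.0 kcal/mol; both barriers are in electronic energy in the gas phase.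

The path ends with a reaction energy of -34.6 kcal/mol at ωB97M-V/def2-TZVP//B3LYP-D3(BJ)/def2-SVP in the gas phase, in electronic energy, between the minima at the two ends of the path. Its companion is a reaction energy of -32.2 kcal/mol at B3LYP-D3(BJ)/def2-SVP in the gas phase, in electronic energy, between the minima at the two ends of the path. The calculation also reports a reaction energy of -33.7 kcal/mol at ωB97M-V/def2-TZVP//B3LYP-D3(BJ)/def2-SVP in the gas phase, in electronic energy, between the separate, relaxed molecules of the two sides. On the reaction energy, the blind forecast of -45.0 kcal/mol for the reaction energy in electronic energy between the separate, relaxed molecules of the two sides at ωB97M-V/def2-TZVP//B3LYP-D3(BJ)/def2-SVP in the gas phase was 11.3 kcal/mol too low.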